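Note to self, reading this step off the drawing. The diazo compound is `C[CH:1]=[N+:8]=[N-:2]`. C1 carries a methyl group and one hydrogen and is double-bonded to N8, and N8 is double-bonded in turn to the terminal N2. N8 bears a formal positive charge, N2 a formal negative one. The isothiocyanate is `c1ccc([N:3]=[C:5]=[S:7])cc1`. Here C5 sits between N3 and S7, double-bonded to each, and N3 carries the phenyl ring. S7 is terminal.

The whole step as drawn: `C[CH:1]=[N+:8]=[N-:2].c1ccc([N:3]=[C:5]=[S:7])cc1>>C[C@H:1]1[N:8]=[N:2]/[C:5](=[N:3]/c2ccccc2)[S:7]1`. The step drawn here, read from left to right, is a 1,3-dipolar cycloaddition of a diazo compound to an isothiocyanate. This way round at the carbon-sulfur double bond is one of several ways in which these two partners could add: at either double bond of the isothiocyanate group, and either way round at each; calculation alone does not settle which way such partners take in an experiment.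

Now the bookkeeping of bonds. Two bonds form: C1-S7 closes on one side, N2-C5 on the other. C1-N8 drops to a single bond, and S7-C5 drops to a single bond as well. N8-N2 and C5-N3 are drawn double on both sides of the arrow. In `C[C@H:1]1[N:8]=[N:2]/[C:5](=[N:3]/c2ccccc2)[S:7]1` the drawing has a ring of five atoms and no formal charges. C1, N8 and N2 in that ring come from the diazo compound, C5 and S7 from the isothiocyanate. C1 keeps its methyl group and hydrogen and is now a stereocentre, drawn as one configuration. S7 links C1 to C5, and N3 stands outside the ring, still carrying the phenyl ring.

That leaves the numbers. Conventions for everything below: unless the sentence names something else, read every energy as electronic energy at B3LYP-D3(BJ)/def2-SVP in the gas phase and every barrier as measured from the complex of the two partners. Also, the bond orders are of Wiberg's kind, in the IAO basis.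

The atoms to watch are C1 and S7 on one side, N2 and C5 on the other. In the calculation, 3% into the stretch of the path in which the bonds change, the electronic energy at B3LYP-D3(BJ)/def2-SVP in the gas phase stands at 14.1 kcal/mol above the complex of the two partners; C1-S7 is 2.94 Å long (bond order 0.04), N2-C5 is 2.56 Å long (0.08).

Where does the transition state lie? On the path, 47% of the stretch of the path in which the bonds change lies before the transition state. By the bond orders, at the transition state the two forming bonds stand, on average, at 34% of their change in bond order; under 40% counts as early and over 60% as late, so it is early; the per cent of the stretch measures something else, the place on the way.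

How high is the barrier? The calculation finds a barrier of 23.1 kcal/mol at B3LYP-D3(BJ)/def2-SVP in the gas phase, in electronic energy, above the complex of the two partners. Beside it stands a barrier of 22.8 kcal/mol at ωB97M-V/def2-TZVP//B3LYP-D3(BJ)/def2-SVP in the gas phase, in electronic energy, above the complex of the two partners.

How long are C1-S7 and N2-C5 around the transition state? 50% into the stretch of the path in which the bonds change, the electronic energy at B3LYP-D3(BJ)/def2-SVP in the gas phase stands at 22.9 kcal/mol above the complex of the two partners; C1-S7 is 2.52 Å long (bond order 0.34), N2-C5 is 1.98 Å long (0.44). At 50% of that stretch the path is not yet at its end: the energy there lies 33.2 kcal/mol above the minimum at the product end of the path. For the step, the calculation gives a reaction energy of -10.3 kcal/mol at B3LYP-D3(BJ)/def2-SVP in the gas phase, in electronic energy, between the minima at the two ends of the path. With the geometries unchanged, a better level, ωB97M-V/def2-TZVP, gives this step a reaction energy of -18.9 kcal/mol.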